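Here is the molecule you asked about: `COc1ccc(Cl)c[c:2]1[NH:3][C:1](=[O:4])[c:7]1c(C)c2cc(S(=O)(=O)N3C[C@H](C)C[C@H](C)C3)ccc2[o:6]1`. Walk in from the far end. A six-membered ring holding one nitrogen carries two methyl groups, and that nitrogen is bonded to a sulfonyl group. The sulfonyl group sits on the benzene half of a benzofuran. In the furan half, one carbon bears a methyl group, and its neighbour is C7, which is bonded to the ring oxygen O6. From C7 the chain leaves the ring system: C1 carries the carbonyl oxygen O4, and C1-N3 is the bond you asked about. N3 holds H3 and C2, and C2 belongs to a benzene ring with a methoxy group on the adjacent carbon and a chlorine opposite that methoxy group.

The motion is a turn around the bond from carbon to nitrogen of an N-aryl amide. On one end of that bond sit O4 and C7, and on the other sit H3 and C2. The drawing leaves several things open. Which group faces O4 at each end of the path? Does N3 keep its shape on the way over? Does the benzofuran stay in line with the carbonyl group? What becomes of the distance between H3 and O6? What does the turn cost?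

OrbMol v2 (a neural network potential) supplied coordinates and energies. In the form it leaves C2 stands on the side of O4, and in the form it reaches H3 does. Read the torsions first. The torsion O4-C1-N3-H3 reads 59° in the transition structure, against about 180° in the form it leaves and about 5° in the form it reaches. At the transition state the torsion O4-C1-N3-C2 comes to -67°; it is about -5° in the form it leaves and about -165° in the form it reaches. At the transition state C2 and H3 straddle the carbonyl plane and lean toward O4. C2-N3 turns as well on the way.

Now take the bond itself. At the saddle point C1-N3 measures 1.45 Å; it is 1.36 Å in the form it leaves and 1.37 Å in the form it reaches. The sum of the three bond angles at N3 reads about 335° in the transition state, against 360° in the form it leaves and 359° in the form it reaches. Next, look along the chain toward the benzofuran. C1-C7 runs from 1.48 Å through 1.47 Å at the saddle point to 1.48 Å. At the transition state the twist about C1-C7 (zero when flat) comes to about 5°; it is about 0° in the form it leaves and about 20° in the form it reaches. The potential approximates ωB97M-V with def2-TZVPD. Now return to the pair from the questions. The contact H3···O6 passes from 2.2 Å through 3.4 Å in the transition state to 3.8 Å.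

Energies come last. Numbers mean gas-phase electronic energy, counted from the starting form. The turn crosses a 14.4 kcal/mol barrier. The path began from one initial conformer. Counted from the start, the final form is 1.6 kcal/mol higher. Just one of the two ways over the top was followed. The final form faces a barrier of 12.8 kcal/mol for the way back.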